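In `C[C:3](=[CH2:1])[CH:8]=[O:6]` a methyl group and an aldehyde group both sit on C3, and C1 is an unsubstituted methylene end. The chain O6, C8, C3, C1 is drawn with alternating double and single bonds. In `C1C[CH:5]=[CH:4]O1` the double bond C4-C5 belongs to a five-membered ring. C4 is bonded to the ring oxygen, and C5 is bonded to a ring methylene group. The product `C[C:3]1=[CH:8][O:6][C@@H:5]2CCO[C@@H:4]2[CH2:1]1` shows what has to happen. C1-C4 forms and O6-C5 forms. C1-C3 drops to a single bond, C8-O6 drops to a single bond, C4-C5 drops to a single bond, and C3-C8 rises to a double bond. The new ring of the product has six members and shares the C4-C5 edge with the five-membered ether ring. At the transition state the reacting atoms form a ring of six atoms, in the endo arrangement.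

The forecaster reasoned that the ring oxygen would make C5 the donor carbon of the enol ether. It reasoned that the bonds to be made pair this carbon with O6, so that the charge flow one would expect does not line up with them. An ionic waypoint was therefore expected to be unfavourable, and the path should run in a single stage. The forecaster argued that the same mismatch should make the climb costlier than that of a well-paired cycloaddition, and it expected the methyl group on C3 to add a further cost. The forecaster thought that C1 would be the electrophilic end of the enal and that O6 would take up charge as the carbon-carbon bond grows. C1-C4 should thus change before O6-C5. The saddle point was expected to lie midway, a central one.

Two conventions are needed for the walk along the path. For the energies, barriers are counted from the complex of the two partners; unless something else is named they are given in electronic energy, in the gas phase, at B3LYP-D3(BJ)/def2-SVP. For the bonds, by bond order is meant the Wiberg bond order in the IAO basis.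

The place to start is the reactant end, where the two new contacts can be set side by side: at 2% of the stretch of the path in which the bonds change the electronic energy at B3LYP-D3(BJ)/def2-SVP in the gas phase is 12.6 kcal/mol above the complex of the two partners, with C1-C4 at 2.55 Å (bond order 0.07), O6-C5 at 2.55 Å (0.04). The top of the climb comes next, and the calculation finds a barrier of 26.0 kcal/mol in electronic energy above the complex of the two partners at B3LYP-D3(BJ)/def2-SVP in the gas phase. A single-point energy on the same geometry yields a barrier of 31.8 kcal/mol in electronic energy above the complex of the two partners at ωB97M-V/def2-TZVP//B3LYP-D3(BJ)/def2-SVP in the gas phase. On the height, the blind forecast of 21.0 kcal/mol for the barrier in electronic energy above the complex of the two partners at B3LYP-D3(BJ)/def2-SVP in the gas phase was 5.0 kcal/mol too low.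

Where does this top lie within the bond changes? The blind forecast that the transition state would be central does not hold: judged by how far the bond changes have come, the transition state is early. The same two contacts deserve another look toward the product end, where at 77% of the stretch of the path in which the bonds change the electronic energy at B3LYP-D3(BJ)/def2-SVP in the gas phase is 6.9 kcal/mol above the complex of the two partners, with C1-C4 at 1.64 Å (bond order 0.90), O6-C5 at 1.89 Å (0.68). Concerning the profile as a whole, the blind forecast that the path would run in one stage holds: along the path the bonds change in one stage. As for the sequence of the two new bonds, the forecast that C1-C4 would change before O6-C5 along the path has the numbers leaning in its favour: they put C1-C4 ahead, though not by enough on every measure for a firm call.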